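Groups on the reacting atoms come before anything else in `CC(C)C[C@@H:8]1[CH:9]=[CH:7][O:5]1>>CC(C)C/[CH:8]=[CH:9]/[CH:7]=[O:5]`. C8 carries one hydrogen and an isobutyl group, joined through its methylene end, and C8 is the one stereocentre on the left-hand side. The branching carbon of that group stands one methylene away from C8, and its two methyl groups are at the far end of the chain. C9 and C7 each carry a single hydrogen and no other group. O5 has two ring bonds and no substituent. So the reactant has one alkyl group in all, and it sits on the carbon bonded to oxygen through the saturated side of the ring.

Ring check, going round by labels: O5 is bonded to C7, C7 is double-bonded to C9, C9 is bonded to C8, and C8 closes back to O5. That makes a four-membered ring of three carbons and one oxygen, with its one double bond between the two carbons that carry only hydrogen.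

The step drawn here, read from left to right, is a four-electron ring opening of a 2H-oxete.

Now the bookkeeping. O5-C8 breaks, and this is the one bond lost. The ring opens there, and the four ring atoms become a chain running C8, C9, C7, O5. No bond forms between atoms that were unbonded on the left. The other three changes are changes of order. O5-C7 rises to a double bond, which gives an aldehyde group at the chain end, and C7 keeps its hydrogen. C9-C8 rises to a double bond, drawn trans in the product. C7-C9 drops to a single bond, and it now links the two double bonds, so the product is a conjugated unsaturated aldehyde.

No hydrogen changes its carbon, and the isobutyl group stays on C8, so the two sides are isomers with seven carbons each. C8 has three neighbours on the right, and its stereocentre is gone. The aldehyde carbon C7 bears hydrogen, and the isobutyl group ends up at the opposite end of the new four-atom chain.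

Energies are electronic, at B3LYP-D3(BJ)/def2-SVP in the gas phase, counted from the minimum at the reactant end of the path; how far a bond has come means the share made of its change in Wiberg bond order between the path's two ends. The barrier comes to 22.6 kcal/mol, the reaction energy to -28.5 kcal/mol. At the saddle point O5-C8 measures 1.97 Å (bond order 0.52). There the breaking bond has come 46% of its way; in its class, 209 steps computed alike, the median is 48% and eight of ten lie between 45% and 57%: this step lies at the lower edge of that span, within a point of its end. These steps split at their median reaction energy, -27.6 kcal/mol: the more downhill half has its saddle points at a median of 48%, the other half at 50%: 2 points apart, the more downhill half the less far along, but step by step the tie is weak (a correlation of +0.23 between reaction energy and progress; under +0.50): in this class the two halves do not part clearly; this step is of the more downhill half. Beside two other classes computed alike, from the most downhill on, each with its median reaction energy and the median of how far the bonds have come at its saddle points: 57 steps of the kind a 1,3-dipolar cycloaddition of an azomethine imine to an alkyne: -58.7 kcal/mol, 24%; this step's own class, 209 steps: -27.6 kcal/mol, 48%; 333 steps of the kind a cheletropic loss of carbon monoxide from a cyclic ketone to a diene: +28.4 kcal/mol, 58%. A next step of this step's class has 9 points to allow for around the class's median: eight of ten or more of its steps keep within that.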